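`COC(=O)[C:2]1=[C:6](Cl)[N:5](C)[C:10](=[O:9])[C:3]1=[O:4]>>COC(=O)[C:2](/[C:6](Cl)=[N:5]/C)=[C:3]=[O:4].[C-:10]#[O+:9]`

`COC(=O)[C:2]1=[C:6](c2ccccc2F)[N:5](C)[C:10](=[O:9])[C:3]1=[O:4]>>COC(=O)[C:2](/[C:6](c1ccccc1F)=[N:5]/C)=[C:3]=[O:4].[C-:10]#[O+:9]`

Taken from left to right as drawn, the one reaction is a loss of carbon monoxide from a pyrrole-2,3-dione to an imidoylketene and so is the other.

The chloro member and the 2-fluorophenyl member share one skeleton and one set of bond changes. On the left-hand side of each stands a single molecule built on a ring of five atoms. In that ring C2 is joined to C3 and to C6, N5 to C6 and to C10, and C3 to C10; C3 and C10 carry the carbonyl oxygens O4 and O9, N5 carries a methyl group, and C2 carries the methyl ester group. On the right-hand side stand two molecules: carbon monoxide, made up of C10 and O9, and the open-chain imidoylketene, which holds all the other atoms. N5-C10 breaks and C10-C3 breaks, and the ring is gone. C2-C6 drops to a single bond, while N5-C6 and C3-C2 each rise to a double bond. C10-O9, a double bond on the left-hand side, is a triple bond on the right-hand side, with a formal negative charge on C10 and a formal positive charge on O9.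

The one group that is changed stands on C6. In the chloro member it is a chlorine atom; in the 2-fluorophenyl member it is a phenyl ring bonded to C6 through one ring carbon, with fluorine on the neighbouring ring carbon. On both sides of each reaction the group is bonded to C6, an atom whose bonds change as an end of N5-C6 and C2-C6. C6 is an end of neither bond that breaks: it is bonded to N5, an end of N5-C10, and to C2, which is bonded to C3, an end of C10-C3.

The level B3LYP-D3(BJ)/def2-SVP and the gas phase are common to the four reaction energies; either member's reaction energy is a difference between the separate, relaxed molecules of the two sides: right-hand side less left-hand side; which member has the lower, that is the more negative, reaction energy is said only for differences above 1.0 kcal/mol; the same structures, optimised at B3LYP-D3(BJ)/def2-SVP, are used for both kinds of energy, and the harmonic frequencies come from that level; zero-point correction means adding, for each molecule, the energy that its harmonic vibrations keep at absolute zero. The reaction energies in electronic energy are 32.0 kcal/mol (the chloro member) and 39.1 kcal/mol (the 2-fluorophenyl member): a difference of 7.1 kcal/mol, and the chloro member lies lower. In the zero-point-corrected energy the reaction energy of the chloro member is 27.2 kcal/mol and that of the 2-fluorophenyl member 34.4 kcal/mol: the chloro member is lower in reaction energy by 7.2 kcal/mol. Subtracting the chloro member's reaction energy from the 2-fluorophenyl member's gives the energy of a formal exchange: the 2-fluorophenyl member's reaction forwards, the chloro member's backwards. The shifts from electronic energy to the zero-point-corrected energy are -4.8 kcal/mol (the chloro member) and -4.7 kcal/mol (the 2-fluorophenyl member); that takes the difference from +7.1 kcal/mol to +7.2 kcal/mol: a change of 0.1 kcal/mol. For 202 pairs from 139 reactions of the class, the median sizes are 4.8 kcal/mol for the shift of a reaction energy and 0.1 kcal/mol for the change of a difference; in eight pairs out of ten the change stays at 0.2 kcal/mol or less; for the 150 pairs that can be ranked in electronic energy, the ranking in the zero-point-corrected energy is the same in 149, reversed in none and too close to call in 1; that count includes this pair. Given a further pair from this class, no correction is applied: the difference in electronic energy is taken over in the zero-point-corrected energy, and eight times out of ten that misses by 0.2 kcal/mol or less; the ranking is kept in 149 of 150 ranked pairs; for a single reaction energy the median shift is 4.8 kcal/mol, two times the difference's 0.1 kcal/mol or more; the 0.2 kcal/mol reflects how the differences scatter, not how accurate the harmonic treatment is. This pair's own difference changes by 0.1 kcal/mol between the two settings, within the rule's 0.2 kcal/mol; the chloro member stays the lower member, in electronic energy and in the zero-point-corrected energy.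

How often such an estimate holds was counted on some computed cases of the class; for further cases it may hold less often.

With the geometries unchanged, a better level, ωB97M-V/def2-TZVP, gives electronic reaction energies of +24.3 kcal/mol for the chloro member and +28.4 kcal/mol for the 2-fluorophenyl member.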